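What the forecaster could see was the reaction as drawn, `COc1ccc(C[S:9][O:7][CH2:4][C:1]#[CH:2])cc1>>COc1ccc(C[S@:9]([CH:2]=[C:1]=[CH2:4])=[O:7])cc1`, with the atoms labelled and the changing bonds named. It could see no energy, no distance and no bond order from the calculation. As drawn, from left to right, this step is a [2,3]-sigmatropic rearrangement of a propargylic sulfenate to an allenyl sulfoxide.

The structures give the following much. On the left, S9 carries the benzylic carbon of the para-methoxybenzyl group and is singly bonded to O7. O7 is joined to the methylene carbon C4, C4 is joined to C1, and C1 is triply bonded to the terminal carbon C2. On the right, S9 is bonded to C2 and doubly bonded to O7, while C2, C1 and C4 make up an allene. C2-S9 forms and C4-O7 breaks, and the reacting atoms S9, O7, C4, C1 and C2 make up a ring of five atoms at the transition state.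

The forecaster pictured a single transition state for this shift. It reasoned that trading the weak oxygen-sulfur single bond for a sulfoxide should make the step clearly downhill. It argued that this driving force should ease the barrier. It judged the para-methoxybenzyl group to be a remote spectator. The forming sulfur-carbon bond was expected to be still long, since sulfur is large and the new bond should be only partly made. The carbon-oxygen bond was expected to be stretched beyond its normal length yet unbroken. The forecaster reasoned that the cyclic nature of the shift should keep both changes under way, and it concluded that the transition state would be central.

Now the calculation. Barriers are counted from the reactant at its lowest located minimum; unless something else is named they are given in free energy (low modes after Grimme, 1 M), in the gas phase, at ωB97M-V/def2-TZVP//B3LYP-D3(BJ)/def2-SVP. For the step as a whole there is a reaction energy in free energy (low modes after Grimme, 1 M) between the separate, relaxed molecules of the two sides at ωB97M-V/def2-TZVP//B3LYP-D3(BJ)/def2-SVP in the gas phase that comes to -5.4 kcal/mol. The climb to the saddle point comes out as a 21.1 kcal/mol barrier in free energy (low modes after Grimme, 1 M) above the reactant at its lowest located minimum at ωB97M-V/def2-TZVP//B3LYP-D3(BJ)/def2-SVP in the gas phase. The blind forecast of 18.0 kcal/mol for the barrier in free energy (low modes after Grimme, 1 M) above the reactant at its lowest located minimum at ωB97M-V/def2-TZVP//B3LYP-D3(BJ)/def2-SVP in the gas phase lies 3.1 kcal/mol under the calculated value.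

The path runs in one stage, and its saddle point has a single imaginary frequency of 386i cm-1. On the sulfur side the optimised structure has a C2-S9 distance of 2.19 Å at the transition state, and the path ends with a C2-S9 distance of 1.83 Å at the product end of the path. The blind forecast of 2.45 Å for C2-S9 at the transition state is 0.26 Å longer than the calculated value. The carbon-oxygen bond opens the path with a C4-O7 distance of 1.43 Å at the reactant end of the path and reaches a C4-O7 distance of 1.77 Å at the transition state. The forecast of 1.95 Å for C4-O7 is 0.18 Å longer than the calculated value. Within the motion across the saddle point, C2-S9 makes up 15% of the stretching of the two forming and breaking bonds in the imaginary mode, and C4-O7 makes up 85% of the stretching of the two forming and breaking bonds in the imaginary mode.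

How far have the bonds come? By bond order is meant the Wiberg bond order in the IAO basis, by charge the IAO charge, at B3LYP-D3(BJ)/def2-SVP. The two bonds drawn as changing show a C2-S9 bond order of 0.48 at the transition state and a C4-O7 bond order of 0.56. In terms of the whole path, C2-S9 has covered 58% of the way to its product bond order, and C4-O7 has covered 41% of the way to its product bond order. The remaining bonds of the ring stand at a C2-C1 bond order of 2.31, a C1-C4 bond order of 1.35 and an O7-S9 bond order of 1.09. Sulfur carries 0.32 e on S9 at the reactant end of the path and 0.68 e on S9 at the transition state. Its oxygen partner carries -0.50 e on O7 at the reactant end of the path and -0.62 e on O7 at the transition state. Across the two bonds, on average the two forming and breaking bonds stand at 50% of their change in bond order, with a synchronicity of 0.83 at the transition state. As to the look of the saddle point, the blind forecast that the transition state would be central holds: this is a central transition state.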